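On seeing `CCOc1cccc[n:6]1.C=C[CH2:2][Br:7]>>C=C[CH2:2][n+:6]1ccccc1OCC.[Br-:7]`, the forecaster thought that the ring nitrogen would attack the allylic carbon and drive out bromide.

As drawn, from left to right, this step is a Menshutkin-type alkylation of an azine at nitrogen by an alkyl halide. Partner A is `CCOc1cccc[n:6]1`, which bears N6, and partner B is `C=C[CH2:2][Br:7]`, which bears C2 and Br7.

What can be read off the drawing without any calculation? N6 is the nitrogen of a six-membered ring, and the ethoxy group stands on the ring carbon next to N6. C2 is the methylene carbon between the carbon-carbon double bond and Br7. N6-C2 forms and C2-Br7 breaks in the same step. The drawing says nothing about how high the climb is, or about what the saddle point looks like, and for those two questions a forecast has to reason from the structures.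

The forecaster reasoned that the allylic carbon should be a good target for backside attack. It argued that this primary carbon would lie open to the nitrogen and that the neighbouring double bond would help. The forecaster thought that the ethoxy group should make N6 somewhat keener to attack (probably a mistake, since the inductive pull of a neighbouring alkoxy group makes a pyridine nitrogen less nucleophilic), but that its place beside the attacking atom should also cost something. The forecaster reasoned that the polar medium should ease the separating charges. The forecaster judged these effects against each other and settled on one figure for the barrier.

For the geometry, the forecaster assumed that the two bonds should change roughly in step. It expected N6-C2 to stand well beyond its final length and C2-Br7 to be stretched from its resting length. It pictured the transition state as central.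

What has to be known now is where the atoms really stand at the saddle point. Take the bond that breaks: the calculation has C2-Br7 measuring 2.02 Å at the reactant end of the path and C2-Br7 measuring 2.55 Å at the transition state. The forecast of 2.45 Å for C2-Br7 was 0.10 Å too short, which counts as a hit.

And the bond that forms? The optimised structures show N6-C2 measuring 1.49 Å at the product end of the path, against N6-C2 measuring 2.29 Å at the transition state. As for this distance, the forecast of 2.15 Å for N6-C2 was 0.14 Å too short, which counts as a hit.

A sceptic asks next whether this structure is a genuine saddle point, and which atoms move in it. The structure has a single imaginary frequency of 330i cm-1. N6-C2 makes up 52% of the stretching of the two forming and breaking bonds in the imaginary mode, and C2-Br7 makes up 48% of the stretching of the two forming and breaking bonds in the imaginary mode. The three reacting atoms form an angle N6-C2-Br7 of 164° at the transition state.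

Distances give no direct measure of bonding, so bond orders are needed, and their terms have to be fixed. Charges are IAO charges and bond orders are Wiberg bond orders in the IAO basis, at B3LYP-D3(BJ)/ma-def2-SVP (with p functions on hydrogen). The saddle point carries N6-C2 with a bond order of 0.24 at the transition state and C2-Br7 with a bond order of 0.43. How far has each bond come? N6-C2 has made 25% of its change in bond order, and C2-Br7 has made 54% of its change in bond order. By this measure the two bonds are further out of step than the forecaster assumed. The two forming and breaking bonds have made 40% of their change in bond order on average. The blind forecast that the transition state would be central does not hold: the transition state is early. Along the path N6-C2 lags behind C2-Br7, and the path has a single stage.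

Where does the charge go? The three reacting atoms begin with N6 with a charge of -0.35 e at the reactant end of the path, C2 with a charge of -0.24 e and Br7 with a charge of -0.16 e. At the saddle point they carry N6 with a charge of -0.24 e at the transition state, C2 with a charge of -0.08 e and Br7 with a charge of -0.64 e. Partner A has given up 0.22 e of charge at the transition state, and partner B has taken up 0.22 e of charge at the transition state.

Which pair of frontier orbitals stands closest? The gap from the HOMO of partner A to the LUMO of partner B at B3LYP-D3(BJ)/ma-def2-SVP (with p functions on hydrogen), 5.4 eV, is smaller than the gap from the HOMO of partner B to the LUMO of partner A at B3LYP-D3(BJ)/ma-def2-SVP (with p functions on hydrogen), 6.4 eV.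

That leaves the energy, and here the terms must be fixed once again. Unless something else is named, an energy here is an electronic energy with zero-point energy at ωB97M-V/def2-TZVP on geometries from B3LYP-D3(BJ)/ma-def2-SVP (with p functions on hydrogen) in a conductor-like polarizable continuum model of acetonitrile, and a barrier is counted from the separated molecules; the geometries were optimised in that medium too. What does it cost to bring the two partners into this geometry? The 1.2 kcal/mol of electronic energy to distort partner A, the 14.4 kcal/mol of electronic energy to distort partner B and the electronic interaction energy of -7.0 kcal/mol between them add up to the barrier of 8.6 kcal/mol in electronic energy above the separated molecules at B3LYP-D3(BJ)/ma-def2-SVP (with p functions on hydrogen) in a conductor-like polarizable continuum model of acetonitrile.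

Between the two ends of the step lies a reaction energy of -12.7 kcal/mol in electronic energy with zero-point energy between the separate, relaxed molecules of the two sides at ωB97M-V/def2-TZVP//B3LYP-D3(BJ)/ma-def2-SVP (with p functions on hydrogen) in a conductor-like polarizable continuum model of acetonitrile. The height of the climb remains the last question, and the calculation answers it with a barrier in electronic energy with zero-point energy above the separated molecules at ωB97M-V/def2-TZVP//B3LYP-D3(BJ)/ma-def2-SVP (with p functions on hydrogen) in a conductor-like polarizable continuum model of acetonitrile that comes to 16.2 kcal/mol. The blind forecast of 22.0 kcal/mol for the barrier in electronic energy with zero-point energy above the separated molecules at ωB97M-V/def2-TZVP//B3LYP-D3(BJ)/ma-def2-SVP (with p functions on hydrogen) in a conductor-like polarizable continuum model of acetonitrile was 5.8 kcal/mol too high.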